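`C[C:6](C)=[N+:8]=[N-:1].C[C:9](C)=[CH:7]CC#N>>C[C:6]1(C)[N:8]=[N:1][C@@H:7](CC#N)[C:9]1(C)C`

`C[C:6](C)=[N+:8]=[N-:1].CC[CH:7]=[C:9](C)C>>CC[C@H:7]1[N:1]=[N:8][C:6](C)(C)[C:9]1(C)C`

The two reactions drawn here belong to one class: read from left to right, each is a 1,3-dipolar cycloaddition of a diazo compound to an alkene.

Same in both the cyanomethyl member and the ethyl member: the diazo compound, a row of three atoms, C6, N8 and N1, with two methyl groups on C6, and an alkene whose double-bonded carbons are C9 and C7. C9 carries two methyl groups; C7 carries one hydrogen and one further group. Two bonds form in each reaction, C6-C9 and N1-C7, and no atom leaves. C6-N8 drops to a single bond, and so does C9-C7. N8 and N1 are joined by a double bond on both sides of the arrow, and the formal charges of the diazo unit are gone in the product. Each product is a neutral five-membered ring, running C6, N8, N1, C7, C9 and back to C6.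

Now the one change: the group on C7. The cyanomethyl member has a methylene carbon there that carries a cyano group; the ethyl member has a methylene carbon that carries a methyl group. The changed group sits directly on C7, one end of the new N1-C7 bond. In each product C7 is a stereocentre, holding its hydrogen and the changed group.

At 1.0 kcal/mol or less a gap counts as too close to call; the barriers are given in electronic energy, in the gas phase; a barrier means, for both members, the height above the separated molecules; no structure is optimised anew for either level: the geometries are those of B3LYP-D3(BJ)/def2-SVP.

At M06-2X/def2-TZVP the barrier is 15.8 kcal/mol for the cyanomethyl member and 18.9 kcal/mol for the ethyl member, a gap of 3.1 kcal/mol with the cyanomethyl member as the lower.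

At ωB97M-V/def2-TZVP the calculation gives 14.6 kcal/mol for the cyanomethyl member and 17.5 kcal/mol for the ethyl member; between the two lies a gap of 2.9 kcal/mol, the cyanomethyl member being the lower.

From M06-2X/def2-TZVP to ωB97M-V/def2-TZVP the cyanomethyl member's barrier moves by -1.2 kcal/mol and the ethyl member's by -1.4 kcal/mol; the gap between the two, counted as the ethyl member's barrier less the cyanomethyl member's, changes from +3.1 kcal/mol to +2.9 kcal/mol, by 0.2 kcal/mol.

Over 155 counted pairs, made of 176 reactions of this class, the sizes of the moves have these medians: 1.2 kcal/mol for a barrier, 0.3 kcal/mol for a gap; for eight of ten gaps the move is 0.5 kcal/mol or less; of the 130 pairs whose gap is called at M06-2X/def2-TZVP, the order at ωB97M-V/def2-TZVP is the same in 127, the reverse in none and too close to call in 3; this pair is among those counted.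

If a further pair of this class is in question, the gap at M06-2X/def2-TZVP stands for the gap at ωB97M-V/def2-TZVP, give or take 0.5 kcal/mol in eight cases of ten; against a gap's 0.3 kcal/mol, a barrier's own median move is 1.2 kcal/mol: twice as much or more; the 0.5 kcal/mol comes from the spread of the gaps' moves and says nothing of the error of either level.

Here the gap moves by 0.2 kcal/mol, which is within the allowance of 0.5 kcal/mol; the pair's order holds: the cyanomethyl member has the lower barrier at M06-2X/def2-TZVP and at ωB97M-V/def2-TZVP.

How often such an estimate holds was counted on some computed cases of the class; for further cases it may hold less often.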